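Look first at what sits on the reacting atoms in `[BH3-:8][NH3+:9].c1ccc(/[N:7]=[CH:4]/c2ccco2)cc1>>[BH2:8][NH2:9].c1ccc([NH:7][CH2:4]c2ccco2)cc1`. On the left you have an amine borane, with a formal negative charge on B8 and a formal positive charge on N9. B8 carries H8 and N9 carries H9. In the imine, N7 carries a phenyl ring, while C4 carries a furan ring.

What must change? The B8-H8 bond breaks and the H8-C4 bond forms. The H9-N9 bond breaks and the H9-N7 bond forms. C4-N7 drops to a single bond. As drawn, from left to right, this step is a transfer of two hydrogens from an amine borane to an imine.

What might you expect from these structures alone? The forecaster reasoned that C4 would carry a partial positive charge and attract the hydride-like H8. It reasoned that N7 would be the basic site for the protic H9. The forecaster thought the furan and phenyl conjugation should stabilise the imine and so raise the barrier. It pictured a compact and well-organised transition state for the double transfer.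

And the energy balance? The forecaster judged that the new boron-nitrogen pi bond would roughly repay the bonds lost at B8 and N9, leaving the amine borane half slightly uphill. The forecaster expected the imine half to be clearly downhill, tempered by lost conjugation. It concluded that the whole step should release energy.

So how high is the barrier? Energies are given in electronic energy at ωB97M-V/def2-TZVP//B3LYP-D3(BJ)/def2-SVP in the gas phase, unless something else is named, and a barrier is counted from the separated molecules. The calculation gives a 12.7 kcal/mol barrier in electronic energy above the separated molecules at ωB97M-V/def2-TZVP//B3LYP-D3(BJ)/def2-SVP in the gas phase. The blind forecast of 23.0 kcal/mol for the barrier in electronic energy above the separated molecules at ωB97M-V/def2-TZVP//B3LYP-D3(BJ)/def2-SVP in the gas phase came out 10.3 kcal/mol too high.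

Does that number depend on the method? Look at the levels side by side: the barrier in electronic energy above the separated molecules in the gas phase, always with the saddle point and the minima on both sides as optimised at B3LYP-D3(BJ)/def2-SVP, comes to 5.8 kcal/mol at B3LYP-D3(BJ)/def2-SVP, 10.4 kcal/mol at B3LYP-D3(BJ)/def2-TZVP, 7.3 kcal/mol at ωB97X-D/def2-SVP, 11.7 kcal/mol at ωB97X-D/def2-TZVP and 12.7 kcal/mol at ωB97M-V/def2-TZVP. What does each one do against the level of the geometry? Set against B3LYP-D3(BJ)/def2-SVP, B3LYP-D3(BJ)/def2-TZVP//B3LYP-D3(BJ)/def2-SVP raises the barrier, counted from the separated molecules, by 4.6 kcal/mol, both in electronic energy in the gas phase. Next, set against B3LYP-D3(BJ)/def2-SVP, ωB97X-D/def2-SVP//B3LYP-D3(BJ)/def2-SVP raises the barrier, counted from the separated molecules, by 1.5 kcal/mol, both in electronic energy in the gas phase. Finally, set against B3LYP-D3(BJ)/def2-SVP, ωB97X-D/def2-TZVP//B3LYP-D3(BJ)/def2-SVP raises the barrier, counted from the separated molecules, by 5.8 kcal/mol, both in electronic energy in the gas phase.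

Where does the step lead? It comes with a reaction energy in electronic energy between the minima at the two ends of the path at B3LYP-D3(BJ)/def2-SVP in the gas phase that comes to -21.0 kcal/mol. It also has a reaction energy in electronic energy between the minima at the two ends of the path at ωB97M-V/def2-TZVP//B3LYP-D3(BJ)/def2-SVP in the gas phase that comes to -24.8 kcal/mol. Its balance shows a reaction energy in electronic energy between the separate, relaxed molecules of the two sides at ωB97M-V/def2-TZVP//B3LYP-D3(BJ)/def2-SVP in the gas phase that comes to -28.7 kcal/mol. The blind forecast of -13.0 kcal/mol for the reaction energy in electronic energy between the separate, relaxed molecules of the two sides at ωB97M-V/def2-TZVP//B3LYP-D3(BJ)/def2-SVP in the gas phase came out 15.7 kcal/mol too high.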